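Where along its path does the saddle point of this step lie, and does that go with the other steps of its class?

Start at the reactant end of the path, where no bond has started to change: `CN=[C:3]=[N:6]C.Fc1ccc([C:9](=[O:1])[OH:5])cc1>>C/N=[C:3](/[NH:6]C)[O:1][C:9](c1ccc(F)cc1)=[O:5]`. The step drawn here, read from left to right, is an addition of a carboxylic acid to a carbodiimide over a ring of six, giving the O-acylisourea.

Take the two molecules in turn. The carbodiimide `CN=[C:3]=[N:6]C` has a chain of nitrogen, carbon and nitrogen joined by two double bonds, with C3 in the middle. C3 bears no hydrogen and no carbon group; its only neighbours are the two nitrogens. One of these is N6, which carries a methyl group, and the other nitrogen, unlabelled, carries a methyl group as well. As drawn, the two ends of the molecule are alike, and the label only marks the nitrogen that takes part in this step.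

The acid `[O:1]=[C:9]([OH:5])c1ccc(F)cc1` is a benzoic acid. Its carboxyl carbon C9 sits directly on a benzene ring, and a fluorine stands on the ring carbon para to that attachment. C9 holds two oxygens: O1, the carbonyl oxygen, joined by a double bond, and O5, joined by a single bond and carrying the hydrogen H5.

Now read off what has to change to reach the product `C/N=[C:3](/[NH:6]C)[O:1][C:9](=[O:5])c1ccc(F)cc1`. Two bonds form and one breaks. O5-H5 breaks, and H5 ends up on N6, where N6-H5 is a new bond. C3-O1 forms, joining the carbonyl oxygen to the central carbon. Note the division of labour: the oxygen that gives up the hydrogen is one atom, and the oxygen that ends up on C3 is the other.

The rest of the drawing shifts as well. N6-C3 drops to a single bond, O1-C9 drops to a single bond, and C9-O5 rises to a double bond. The two oxygens of the carboxyl group have traded roles: O5 is now the carbonyl oxygen, and O1 stands between C9 and C3. The unlabelled nitrogen keeps its double bond to C3 and its methyl group, and N6 now bears its methyl group and the former H5. The fluorinated ring stays as it was, attached to C9. All of these changes belong to one drawn step.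

How far a bond has come means the share that it has made of its change in Wiberg bond order between the path's two ends; energies are electronic, at B3LYP-D3(BJ)/def2-SVP, in the gas phase, counted from the complex of the two partners. The barrier comes to 14.5 kcal/mol, the reaction energy to -6.4 kcal/mol. The saddle point has N6-H5 at 1.15 Å (bond order 0.58), C3-O1 at 2.11 Å (bond order 0.22) and O5-H5 at 1.37 Å (bond order 0.29). There the three forming and breaking bonds have come 50% of their way on the mean; in its class, 47 steps computed alike, the median is 48% and eight of ten lie between 43% and 51%: this step lies at the upper edge of that span, within a point of its end. Of these steps the half with a reaction energy of -5.9 kcal/mol or under has its saddle points at a median of 47%, the other half at 50%: in this class the bonds have come less far at the saddle points of the more downhill steps; this step is of the more downhill half. Three classes computed alike, in the order of their median reaction energies, each with that median and with the median of how far the bonds have come at its saddle points: 395 steps of the kind a 1,3-dipolar cycloaddition of a nitrile sulfide to an alkyne: -75.2 kcal/mol, 18%; 198 steps of the kind a transfer of two hydrogens from formic acid to a carbonyl group, drawn as one step: -17.6 kcal/mol, 42%; this step's own class, 47 steps: -5.9 kcal/mol, 48%. A next step of this step's class has 5 points to allow for around the class's median: eight of ten or more of its steps keep within that; less far the more downhill that next step is.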